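Bonds to account for, labels as in `C=[C:7](C)[NH:1][C:2](C)=[O:4]>>[H]/[N:1]=[C:2](\C)[O:4][C:7](=C)C`: C7-O4 and N1-C7. In this step, as in every member of its class, a carbon-oxygen bond forms, a carbon-nitrogen bond breaks, a carbon-nitrogen single bond becomes a double bond and a carbon-oxygen double bond becomes a single bond; the members are steps that start from one molecule, all from two public data sets and recomputed here. Membership goes by the changing bonds and by which of them share an atom, not by what else the molecule bears; the largest member has 10 non-hydrogen atoms.

The reactant is a secondary amide with an alkene on its nitrogen, an enamide. N1 carries three things: its hydrogen, the acyl carbon C2 and the alkene carbon C7. C2 is the carbonyl carbon of an acetyl group, with a methyl group, a double bond to O4 and its single bond to N1. O4 is terminal and carries nothing but that double bond. C7 is the inner carbon of an isopropenyl group, with a methyl group and a double bond to a terminal methylene carbon, and N1 as its third neighbour. N1 and O4 are both bonded to C2. The isopropenyl group changes partner in this step: N1-C7 breaks and C7-O4 forms. N1-C2 rises to a double bond and C2-O4 drops to a single bond. At the saddle point the reacting atoms C7, N1, C2 and O4 form a ring of four atoms. The product is an imidate: O4 now bridges C2 and C7, and N1 is left with its hydrogen and the double bond to C2.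

Geometries from B3LYP-D3(BJ)/def2-SVP; on them electronic energies in the gas phase, barriers from the minimum at the reactant end of the path. The barrier of this step: 66.6 kcal/mol at B3LYP/def2-SVP; 66.7 kcal/mol at B3LYP-D3(BJ)/def2-SVP; the move, +0.1 kcal/mol. Of its class 122 steps are computed alike: for them that move has a median of +0.3 kcal/mol, and eight of ten lie between -0.5 kcal/mol and +1.0 kcal/mol: this step lies inside that span. In the median the class hardly moves, by +0.3 kcal/mol: what matters is the allowance; take the barrier at B3LYP/def2-SVP of a next step computed alike and add the median of its class; the barrier at B3LYP-D3(BJ)/def2-SVP should lie within 0.8 kcal/mol of that: in the class itself that held for eight of ten or more of the steps. This step's own barriers, 66.6 kcal/mol at B3LYP/def2-SVP and 66.7 kcal/mol at B3LYP-D3(BJ)/def2-SVP, differ by 0.1 kcal/mol; the sum with the median, 66.9 kcal/mol, is 0.2 kcal/mol off, within the allowance; on this step the median added makes the miss larger, not smaller. This step is one of the 122 steps counted.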